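In `[N-:5]=[N+:8]=[O:3].C[C:1](CC#N)=[CH2:9]>>C[C@:1]1(CC#N)[N:5]=[N:8][O:3][CH2:9]1`, the alkene carbon C1 bears a methyl group and a cyanomethyl arm and carries no hydrogen, while its partner C9 is a methylene end. On the other molecule, N5 is one terminus and holds the formal negative charge, N8 is the central atom with the formal positive charge, and O3 is the other terminus. As drawn, from left to right, this step is a 1,3-dipolar cycloaddition of nitrous oxide to an alkene. Two bonds form, O3-C9 and N5-C1. C9-C1 drops to a single bond, and O3-N8 drops to a single bond. The product ring has five atoms: C1, N5, N8, O3 and C9.

How high is the barrier of this step? And what does the phrase mean, given that one saddle point can be quoted in several kinds of energy and at several levels of theory?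

Unless something else is named, barriers are counted from the separated molecules and given in electronic energy, in the gas phase, at ωB97M-V/def2-TZVP//B3LYP-D3(BJ)/def2-SVP. The calculation gives a barrier of 30.5 kcal/mol at ωB97M-V/def2-TZVP//B3LYP-D3(BJ)/def2-SVP in the gas phase, in electronic energy, above the separated molecules. That number is the bare electronic energy, and the other kinds of energy stand on the same saddle point. Zero-point energy is the vibrational energy that a molecule retains even at absolute zero. With that term the step has a barrier of 31.6 kcal/mol at ωB97M-V/def2-TZVP//B3LYP-D3(BJ)/def2-SVP in the gas phase, in electronic energy with zero-point energy, above the separated molecules. Next on the ladder stands a barrier of 30.7 kcal/mol at ωB97M-V/def2-TZVP//B3LYP-D3(BJ)/def2-SVP in the gas phase, in enthalpy, above the separated molecules.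

Free energy then opens a further question: which treatment of the low modes, and which standard state? One answer is a barrier of 42.5 kcal/mol at ωB97M-V/def2-TZVP//B3LYP-D3(BJ)/def2-SVP in the gas phase, in free energy (harmonic, 1 atm), above the separated molecules. Beside it stands a barrier of 42.7 kcal/mol at ωB97M-V/def2-TZVP//B3LYP-D3(BJ)/def2-SVP in the gas phase, in free energy (low modes after Grimme, 1 atm), above the separated molecules. The other standard state gives a barrier of 40.6 kcal/mol at ωB97M-V/def2-TZVP//B3LYP-D3(BJ)/def2-SVP in the gas phase, in free energy (harmonic, 1 M), above the separated molecules, and beside that stands a barrier of 40.8 kcal/mol at ωB97M-V/def2-TZVP//B3LYP-D3(BJ)/def2-SVP in the gas phase, in free energy (low modes after Grimme, 1 M), above the separated molecules.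

What happens to the number when the geometries stay and the level of theory is exchanged? One set of structures, the saddle point and the minima on both sides as optimised at B3LYP-D3(BJ)/def2-SVP, gives a barrier in electronic energy above the separated molecules in the gas phase of 25.1 kcal/mol at B3LYP-D3(BJ)/def2-SVP, 33.5 kcal/mol at M06-2X/def2-TZVP, 25.6 kcal/mol at PBE0-D3(BJ)/def2-SVP, 33.3 kcal/mol at ωB97X-D/def2-TZVP and 30.5 kcal/mol at ωB97M-V/def2-TZVP. The reference for the comparisons is the level that produced the geometries. Set against B3LYP-D3(BJ)/def2-SVP, M06-2X/def2-TZVP//B3LYP-D3(BJ)/def2-SVP raises the barrier, counted from the separated molecules, by 8.4 kcal/mol; both barriers are in electronic energy in the gas phase. In the same comparison, set against B3LYP-D3(BJ)/def2-SVP, ωB97X-D/def2-TZVP//B3LYP-D3(BJ)/def2-SVP raises the barrier, counted from the separated molecules, by 8.2 kcal/mol; both barriers are in electronic energy in the gas phase. For the remaining level, set against B3LYP-D3(BJ)/def2-SVP, PBE0-D3(BJ)/def2-SVP//B3LYP-D3(BJ)/def2-SVP moves the barrier, counted from the separated molecules, by 0.5 kcal/mol: the two values count as about the same; both barriers are in electronic energy in the gas phase.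

Where does the step lead, once C1 and C9 are both in the ring? The step has a reaction energy of -3.4 kcal/mol at B3LYP-D3(BJ)/def2-SVP in the gas phase, in electronic energy, between the minima at the two ends of the path. The path shows a reaction energy of -9.2 kcal/mol at ωB97M-V/def2-TZVP//B3LYP-D3(BJ)/def2-SVP in the gas phase, in electronic energy, between the minima at the two ends of the path.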